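A methyl group stands on one ring nitrogen and a second methyl group on a ring carbon, and the bare ring nitrogen lies between those two ring atoms: `C[c:5]1ccn([CH3:3])[n:6]1>>C[c:5]1cc[n+]([CH2-:3])[nH:6]1`. The class of this step gathers steps that start from one molecule, drawn from two public data sets and recomputed alike, in each of which, as here, a hydrogen-nitrogen bond forms and a carbon-hydrogen bond breaks. Membership goes by the changing bonds and by which of them share an atom, not by what else the molecule bears; the largest member has 9 non-hydrogen atoms. The reactant `C[c:5]1ccn([CH3:3])[n:6]1` is a dimethylpyrazole, a five-membered ring of three carbons and two neighbouring nitrogens, drawn with no formal charges. C3 is the carbon of the methyl group on the ring nitrogen, and it carries H3 and two further hydrogens. N6 is the neighbouring ring nitrogen, and it bears neither a hydrogen nor a group. On its other side N6 is bonded to C5, the ring carbon with the second methyl group. The two atoms that trade the hydrogen, C3 and N6, are both bonded to the same ring nitrogen. H3 passes from C3 to N6: C3-H3 breaks and N6-H3 forms in the same step. In the product `[CH2-:3][n+]1cc[c:5](C)[nH:6]1`, N6 bears the former H3, C3 is a methylene end with a formal negative charge, and the ring nitrogen bonded to C3 carries a formal positive charge. Gas phase, electronic energies, barriers from the minimum at the reactant end of the path; the geometries come from B3LYP-D3(BJ)/def2-SVP. Between B3LYP/def2-SVP and B3LYP-D3(BJ)/def2-SVP this step's barrier moves by -0.3 kcal/mol: from 69.3 kcal/mol to 69.0 kcal/mol. Over 223 steps of the class, computed alike, that change has a median of -0.2 kcal/mol; its middle eight tenths run from -0.6 kcal/mol to +0.2 kcal/mol: this step lies inside that span. In the median the class hardly moves, by -0.2 kcal/mol: what matters is the allowance; the barrier at B3LYP-D3(BJ)/def2-SVP of a next step computed alike is estimated by its barrier at B3LYP/def2-SVP with the class's median added, give or take 0.4 kcal/mol: in the class itself that held for eight of ten or more of the steps. With nothing added this step's barriers at B3LYP/def2-SVP and at B3LYP-D3(BJ)/def2-SVP lie 0.3 kcal/mol apart; once the median is added the distance is 0.1 kcal/mol (the sum: 69.1 kcal/mol): within the allowance. This step is itself among the 223 steps counted.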